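Which groups sit at the reacting atoms in `C[C:3](Cl)=[CH2:1].C[C:9](=[O:4])[O:2][OH:6]>>C[C@:3]1(Cl)[CH2:1][O:6]1.C[C:9]([OH:4])=[O:2]`? C3 of the alkene carries a chlorine and a methyl group, and C1 is a methylene end; in the peracid, O6 carries H6 and is bonded to O2, which is bonded to the carbonyl carbon C9, whose carbonyl oxygen is O4.

The step drawn here, read from left to right, is an epoxidation of an alkene by a peracid (the Prilezhaev reaction).

What are the molecules on each side? On the left stand the alkene `[CH2:1]=[C:3](C)Cl` and peracetic acid `CC(=O)OO`. On the right stand the epoxide `C[C@:3]1(Cl)[CH2:1][O:6]1`, with the chlorine and the methyl group on its ring carbon C3, and acetic acid `CC(=O)O`.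

Which bonds are new and which are gone? O6 leaves O2 and is bonded to both alkene carbons: O6-O2 breaks, and C1-O6 and C3-O6 are new bonds. H6 passes from O6 to O4: O6-H6 breaks and H6-O4 forms. C1-C3 drops to a single bond. In the acid, O2-C9 rises to a double bond and C9-O4 drops to a single bond.

By reaction energy is meant the difference between the separate, relaxed molecules of the two sides; electronic energies in the gas phase are used throughout; only the level of the energy changes: the geometries are those of B3LYP-D3(BJ)/def2-SVP.

This step's reaction energy reads -48.4 kcal/mol at B3LYP-D3(BJ)/def2-SVP and -50.0 kcal/mol at ωB97M-V/def2-TZVP: the reaction energy shifts by -1.6 kcal/mol.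

Within the class, over 503 counted steps, the median shift is -2.0 kcal/mol and eight of ten fall between -2.8 kcal/mol and -1.4 kcal/mol; this step, one of those counted, lies inside that span.

As to a further step of the class, its reaction energy at B3LYP-D3(BJ)/def2-SVP less 2.0 kcal/mol stands for the one at ωB97M-V/def2-TZVP, give or take 0.8 kcal/mol (how far the span above reaches from its median); it is the shift's spread that the margin measures: how near either level comes to the true value is another matter.

This step by the rule: -48.4 kcal/mol less 2.0 kcal/mol comes to -50.4 kcal/mol; the value computed at ωB97M-V/def2-TZVP is -50.0 kcal/mol; 0.4 kcal/mol apart, inside the margin.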